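Let us start with the bonds you have to make: in `Br/[CH:8]=[CH:6]/[CH:9]=[CH2:2].CCC(=O)/[CH:3]=[CH:5]/C>>CCC(=O)[C@@H:3]1[CH2:2][CH:9]=[CH:6][C@H:8](Br)[C@H:5]1C`, the two bonds that form are C2-C3 and C8-C5. Read on along the drawing: C2-C9, C6-C8 and C3-C5 each drop to a single bond, and C9-C6 rises to a double bond. C3, C2, C9, C6, C8 and C5 end up in a ring of six atoms. As drawn, from left to right, this step is a Diels-Alder reaction. The shape of the transition state is endo, with the ketone's carbonyl group s-cis to the reacting C3-C5 double bond.

How high is the barrier? And when you say "the barrier" of this one saddle point, which number do you mean: which kind of energy, which level, which medium?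

Let us fix a reference. The level is ωB97M-V/def2-TZVP//B3LYP-D3(BJ)/def2-SVP in the gas phase, the energies are given in electronic energy and a barrier is counted from the separated molecules, unless something else is named. The calculation places this saddle point at a barrier of 18.2 kcal/mol at ωB97M-V/def2-TZVP//B3LYP-D3(BJ)/def2-SVP in the gas phase, in electronic energy, above the separated molecules.

Now walk through the kinds of energy. What happens with zero-point energy on board? You read a barrier of 20.2 kcal/mol at ωB97M-V/def2-TZVP//B3LYP-D3(BJ)/def2-SVP in the gas phase, in electronic energy with zero-point energy, above the separated molecules. Next comes a barrier of 19.2 kcal/mol at ωB97M-V/def2-TZVP//B3LYP-D3(BJ)/def2-SVP in the gas phase, in enthalpy, above the separated molecules.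

The free energy of activation is the difference in Gibbs free energy between the saddle point and the separated molecules, at a given temperature and standard state. Here you meet a barrier of 33.9 kcal/mol at ωB97M-V/def2-TZVP//B3LYP-D3(BJ)/def2-SVP in the gas phase, in free energy (harmonic, 1 atm), above the separated molecules. Change the standard state and you have a barrier of 32.0 kcal/mol at ωB97M-V/def2-TZVP//B3LYP-D3(BJ)/def2-SVP in the gas phase, in free energy (harmonic, 1 M), above the separated molecules. Change the treatment of the low modes and you arrive at a barrier of 34.6 kcal/mol at ωB97M-V/def2-TZVP//B3LYP-D3(BJ)/def2-SVP in the gas phase, in free energy (low modes after Grimme, 1 atm), above the separated molecules. With the standard state changed again, the value is a barrier of 32.7 kcal/mol at ωB97M-V/def2-TZVP//B3LYP-D3(BJ)/def2-SVP in the gas phase, in free energy (low modes after Grimme, 1 M), above the separated molecules.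

What about the level of theory? Keeping the structures of the saddle point and of the minima on both sides as B3LYP-D3(BJ)/def2-SVP gave them, the barrier in electronic energy above the separated molecules in the gas phase is 11.9 kcal/mol at B3LYP-D3(BJ)/def2-SVP, 15.9 kcal/mol at B3LYP-D3(BJ)/def2-TZVP, 10.4 kcal/mol at PBE0-D3(BJ)/def2-SVP, 13.4 kcal/mol at PBE0-D3(BJ)/def2-TZVP and 18.2 kcal/mol at ωB97M-V/def2-TZVP. Which way does each change go, set against the level of the geometries? In electronic energy in the gas phase, the change from B3LYP-D3(BJ)/def2-SVP to B3LYP-D3(BJ)/def2-TZVP//B3LYP-D3(BJ)/def2-SVP raises the barrier, counted from the separated molecules, by 4.0 kcal/mol. On the next comparison, in electronic energy in the gas phase, the change from B3LYP-D3(BJ)/def2-SVP to PBE0-D3(BJ)/def2-SVP//B3LYP-D3(BJ)/def2-SVP lowers the barrier, counted from the separated molecules, by 1.5 kcal/mol. And on the last one, in electronic energy in the gas phase, the change from B3LYP-D3(BJ)/def2-SVP to PBE0-D3(BJ)/def2-TZVP//B3LYP-D3(BJ)/def2-SVP raises the barrier, counted from the separated molecules, by 1.5 kcal/mol.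

And the medium? At B3LYP-D3(BJ)/def2-SVP, in electronic energy, a conductor-like polarizable continuum model of acetonitrile in place of the gas phase moves the barrier, counted from the separated molecules, by 0.5 kcal/mol: the two values count as about the same. With the second model, at B3LYP-D3(BJ)/def2-SVP, in electronic energy, the SMD (solvation model based on density) continuum model of acetonitrile in place of the gas phase moves the barrier, counted from the separated molecules, by 0.7 kcal/mol: the two values count as about the same. Turning to the other solvent, at B3LYP-D3(BJ)/def2-SVP, in electronic energy, a conductor-like polarizable continuum model of toluene in place of the gas phase moves the barrier, counted from the separated molecules, by 0.4 kcal/mol: the two values count as about the same. And with its second model, at B3LYP-D3(BJ)/def2-SVP, in electronic energy, the SMD (solvation model based on density) continuum model of toluene in place of the gas phase raises the barrier, counted from the separated molecules, by 1.2 kcal/mol.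

Where does the step lead?

The step ends on a -38.7 kcal/mol reaction energy at B3LYP-D3(BJ)/def2-SVP in the gas phase, in electronic energy, between the minima at the two ends of the path.

The calculation also has a -42.4 kcal/mol reaction energy at ωB97M-V/def2-TZVP//B3LYP-D3(BJ)/def2-SVP in the gas phase, in electronic energy, between the minima at the two ends of the path.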